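I start from the drawing: `C[N+:8](=[CH2:4])[CH2-:3].CCC/[CH:7]=[CH:2]/C>>CCC[C@@H:7]1[CH2:3][N:8](C)[CH2:4][C@H:2]1C`. The forecaster thought that this ylide would be a very reactive dipole with nothing withdrawing at either end. The forecaster assumed that the alkene would offer no activation in return.

The step drawn here, read from left to right, is a 1,3-dipolar cycloaddition of an azomethine ylide to an alkene. Partner A is `[CH2:4]=[N+:8]([CH2-:3])C`, which bears C3, C4 and N8, and partner B is `C/[CH:2]=[CH:7]/CCC`, which bears C2 and C7.

Now I read the atoms myself. N8 carries a methyl group and stands between C3 and C4. N8 bears the positive charge. C4-N8 is drawn as a double bond. C3 is drawn as the negative end. The alkene is C2-C7. C7 carries the propyl group. C2 carries the methyl group. I fix the bookkeeping now and move on. C4-C2 forms. C3-C7 forms. C4-N8 drops to a single bond. C2-C7 drops to a single bond. The product has a ring of five atoms: N8, C3, C7, C2 and C4. N8 keeps its methyl group in that ring. The propyl and methyl groups stay on C7 and C2. The transition state in question is the exo one.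

Back to the forecaster's line of thought. The forecaster reasoned that the alkyl groups would do little electronically. It reasoned that an unactivated alkene should give a higher barrier than an electron-poor one. The forecaster thought the ylide reactive enough to hold the barrier down all the same. For the geometry it expected two long forming bonds. The forecaster judged that a strongly exothermic ring closure should pass through an early transition state. It reasoned that C4-C2 should be slightly shorter than C3-C7 since C2 would be the less hindered carbon.

That is all the structures can give me. Now I turn to the calculation. Energies need a convention, and I commit to one. Unless something else is named, an energy here is an electronic energy at ωB97M-V/def2-TZVP on geometries from B3LYP-D3(BJ)/def2-SVP in the gas phase and a barrier is counted from the separated molecules. I begin with the two ends of the path. For those two ends the calculation gives a reaction energy of -73.0 kcal/mol in electronic energy between the separate, relaxed molecules of the two sides at ωB97M-V/def2-TZVP//B3LYP-D3(BJ)/def2-SVP in the gas phase.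

Then I go to the top of the path and ask what it costs to get there. Each partner has to deform. The electronic distortion energy of partner A at B3LYP-D3(BJ)/def2-SVP in the gas phase, 5.7 kcal/mol, and that of partner B, 6.0 kcal/mol, are about the same. Contact between the partners pays something back. Next comes an electronic interaction energy of -12.7 kcal/mol between the two distorted partners at the transition state at B3LYP-D3(BJ)/def2-SVP in the gas phase.

Now the height of the saddle point. This step has a 2.1 kcal/mol barrier in electronic energy above the separated molecules at ωB97M-V/def2-TZVP//B3LYP-D3(BJ)/def2-SVP in the gas phase. The blind forecast of 13.5 kcal/mol for the barrier in electronic energy above the separated molecules at ωB97M-V/def2-TZVP//B3LYP-D3(BJ)/def2-SVP in the gas phase lies 11.4 kcal/mol over the calculated value.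

On to the geometry at that point. I take the bond from C4 to C2 on its own. Here the optimised structure has C4-C2 at 2.51 Å at the transition state. The forecast of 2.24 Å for C4-C2 is 0.27 Å shorter than the calculated value.

The second closure of the ring is next. The same structure shows C3-C7 at 2.46 Å. The forecast of 2.28 Å for C3-C7 is 0.18 Å shorter than the calculated value. For scale I need the finished bonds. The path ends with C4-C2 at 1.55 Å at the product end of the path and C3-C7 at 1.56 Å.

One more convention comes before I judge any bond. By bond order is meant the Wiberg bond order in the IAO basis, by charge the IAO charge, at B3LYP-D3(BJ)/def2-SVP. Which orbital pair lies closer? The gap from the HOMO of partner B to the LUMO of partner A at B3LYP-D3(BJ)/def2-SVP, 6.6 eV, is larger than the gap from the HOMO of partner A to the LUMO of partner B at B3LYP-D3(BJ)/def2-SVP, 4.8 eV. Charge moves across as well. Partner A has given up 0.11 e of charge at the transition state, and partner B has taken up 0.11 e of charge at the transition state.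

How far has each bond come? The new bonds show C4-C2 with a bond order of 0.24 at the transition state and C3-C7 with a bond order of 0.25. In the starting molecules' own bonds I find C4-N8 with a bond order of 1.33 and C2-C7 with a bond order of 1.65. Along the path the bonds change in one stage. The two forming bonds have made 23% of their change in bond order on average at the transition state. The blind forecast that the transition state would be early holds: this is an early transition state.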